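Look at what the forecaster had on the desk: the structures, the bonds that change, the level, the medium and what was asked. What it could not see was any number of the calculation. Here is the step as drawn: `CC(C)(C)[N:1]=[N+:9]=[N-:6].C/[CH:4]=[CH:8]/[N+](=O)[O-]>>CC(C)(C)[N:1]1[N:9]=[N:6][C@H:8]([N+](=O)[O-])[C@H:4]1C`. 

The step drawn here, read from left to right, is a 1,3-dipolar cycloaddition of an azide to an alkene. Partner A is `CC(C)(C)[N:1]=[N+:9]=[N-:6]`, which bears N1, N6 and N9, and partner B is `C/[CH:4]=[CH:8]/[N+](=O)[O-]`, which bears C4 and C8. Read the labels with me. N1 carries the tert-butyl group, C4 carries the methyl group and C8 carries the nitro group. Two new bonds form, N1-C4 and N6-C8, and the product carries a five-membered ring.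

What would you do with only that? The forecaster reasoned that the nitro group should make the alkene strongly electron-poor. It reasoned that the filled azide orbital would then pair with the empty alkene orbital, and that this pairing should favour N1-C4. How high would the barrier be? The forecaster expected the nitro group to lower it. It thought the tert-butyl group on N1 and the methyl group on C4 would push back at that same bond, and that this should keep the barrier up. And the lengths? The forecaster argued that the same push should partly cancel the electronic bias at N1-C4. It expected N1-C4 to be the shorter of the two forming bonds at the transition state, with N6-C8 the longer. The forecaster concluded that the transition state would be central.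

Now turn to the calculation. The path runs in one stage, and the saddle point on that path has a single imaginary frequency of 406i cm-1. How high is it? What follows is electronic energy at ωB97M-V/def2-TZVP on geometries from B3LYP-D3(BJ)/def2-SVP in the gas phase, with each barrier counted from the complex of the two partners, wherever nothing else is named. Two barrier heights belong here. One is a 9.9 kcal/mol barrier in electronic energy above the separated molecules at B3LYP-D3(BJ)/def2-SVP in the gas phase. The other is a 20.7 kcal/mol barrier in electronic energy above the complex of the two partners at ωB97M-V/def2-TZVP//B3LYP-D3(BJ)/def2-SVP in the gas phase. The blind forecast of 18.0 kcal/mol for the barrier in electronic energy above the complex of the two partners at ωB97M-V/def2-TZVP//B3LYP-D3(BJ)/def2-SVP in the gas phase came out 2.7 kcal/mol too low. For the step as a whole, you get a -21.9 kcal/mol reaction energy in electronic energy between the minima at the two ends of the path at ωB97M-V/def2-TZVP//B3LYP-D3(BJ)/def2-SVP in the gas phase.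

Ask next what each partner pays for its shape. Partner A needs 20.9 kcal/mol of electronic energy to distort partner A into its transition-state shape at B3LYP-D3(BJ)/def2-SVP in the gas phase. Partner B needs 10.4 kcal/mol of electronic energy to distort partner B into its transition-state shape at B3LYP-D3(BJ)/def2-SVP in the gas phase. Set against those stands an electronic interaction energy of -21.5 kcal/mol between the two distorted partners at the transition state at B3LYP-D3(BJ)/def2-SVP in the gas phase.

Now for the geometry of the saddle point. The optimised structure has an N1-C4 distance of 2.03 Å at the transition state. The forecast of 2.20 Å for N1-C4 came out 0.17 Å too long. Where is the other forming bond? You find an N6-C8 distance of 2.19 Å. The forecast of 2.35 Å for N6-C8 came out 0.16 Å too long. Look at the imaginary mode as well: of the stretching of the two forming bonds in the imaginary mode, N1-C4 makes up 44%. For scale, the product has an N1-C4 distance of 1.48 Å at the product end of the path and an N6-C8 distance of 1.48 Å.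

One convention before we read the bonds themselves: bond orders are Wiberg bond orders in the IAO basis and charges are IAO charges, at B3LYP-D3(BJ)/def2-SVP. How far have they come? The saddle point has a bond order of 0.41 for N1-C4 at the transition state and a bond order of 0.33 for N6-C8. The bonds of the azide and the alkene stand at a bond order of 1.42 for N1-N9, a bond order of 1.43 for C4-C8 and a bond order of 2.12 for N9-N6. In terms of progress, N1-C4 has made 43% of its change in bond order, and N6-C8 has made 33% of its change in bond order. The two forming bonds have made 38% of their change in bond order on average. The calculation also assigns a synchronicity of 0.86 at the transition state. The blind forecast that the transition state would be central does not hold: this is an early transition state.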